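`C(Oc1[c:6]c(/C(c2cc(c(c(OC)c2)OC)OC)=C/c2ccc(c(c2)O)OC)ccc1OC)[CH:3]=[CH2:8]`

One bond has to be made, C8-C6, and none is drawn as breaking: `C(Oc1[c:6]c(/C(c2cc(c(c(OC)c2)OC)OC)=C/c2ccc(c(c2)O)OC)ccc1OC)[CH:3]=[CH2:8]>>[CH2:8]1[CH:3]COc2c(OC)ccc([c:6]21)/C(c1cc(c(c(c1)OC)OC)OC)=C/c1ccc(c(c1)O)OC`. In kind, the step is an attack of an aryl radical on an allyl group that closes a six-membered ring. C6 is the aryl carbon with the open valence. On one side of it stands the ring carbon that carries the allyl ether oxygen, and on the other the ring carbon that carries the aryl-substituted alkene. C8 is the terminal methylene of the allyl group. C3 is the inner carbon of that group, joined to the methylene next to the ether oxygen. In the product C8-C3 falls to a single bond, C8 is bonded to both C6 and C3, and the open valence stands on C3.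

A synthetic chemist wants two distances from the transition state. How far apart are C8 and C6 there? How long is C8-C3? In the calculation the transition state has a C8-C6 separation of 2.31 Å in the transition state and C8-C3 measuring 1.34 Å in the transition structure. For the alkene bond, the two drawn structures give a C8-C3 separation of 1.32 Å at the path's reactant end and C8-C3 measuring 1.49 Å at the path's product end. The new bond in the product has C8-C6 of length 1.51 Å at the product end of the path.

That leaves the energy. How high is the barrier, and where does the step come out? For the energies, counting starts at the minimum at the start of the path, in gas-phase electronic energy. Both energies and geometries were produced by OrbMol v2, a neural network potential. The calculation puts this closure at a barrier of 5.5 kcal/mol. For the whole step there is a reaction energy that comes to -36.9 kcal/mol between the minima at either end. The path began from one starting conformer. The potential was fitted to ωB97M-V/def2-TZVPD.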